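Student: Which bonds are made and broken in `O=[C:8]1[CH2:1][C@@H:2](C2CC2)[O:9]1>>O=[C:8]=[O:9].C1CC1[CH:2]=[CH2:1]`?

Tutor: The bonds to break are C1-C8 and C2-O9. As drawn, from left to right, this step is a loss of carbon dioxide from a beta-lactone ([2+2] cycloreversion to an alkene). Let us take the molecules one at a time. The reactant, `O=[C:8]1[CH2:1][C@@H:2](C2CC2)[O:9]1`, holds a four-membered ring of three carbons and one oxygen. Within that ring, C8 is the carbonyl carbon, bonded to C1 and O9 and doubly bonded to an oxygen outside the ring. C1 is a methylene group. C2 carries one hydrogen and a cyclopropyl group, and it is a stereocentre as drawn. On the product side stand two separate molecules. One is carbon dioxide, `O=[C:8]=[O:9]`, which holds C8 and O9 along with the former carbonyl oxygen; O9-C8 rises to a double bond. The other is vinylcyclopropane, `[CH2:1]=[CH:2]C1CC1`, which holds C1 and C2; C1-C2 rises to a double bond.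

A reaction energy is the difference between the separate, relaxed molecules of the two sides; electronic energies in the gas phase are used throughout; only the level of the energy changes: the geometries are those of B3LYP-D3(BJ)/def2-SVP. This step's reaction energy is -11.9 kcal/mol at B3LYP/def2-SVP and -8.2 kcal/mol at B3LYP-D3(BJ)/def2-SVP: the reaction energy shifts by +3.7 kcal/mol. For this class (172 counted steps), the median shift is +4.2 kcal/mol and eight of ten fall between +3.4 kcal/mol and +4.8 kcal/mol; this step is among those counted and lies inside that span. As to a further step of the class, its reaction energy at B3LYP/def2-SVP plus 4.2 kcal/mol stands for the one at B3LYP-D3(BJ)/def2-SVP, usually to within 0.8 kcal/mol (how far the span above reaches from its median); the margin is on the shift between the two levels alone, not on how accurate either level is. Applied to this step, the rule turns -11.9 kcal/mol into -7.7 kcal/mol (plus 4.2 kcal/mol); at B3LYP-D3(BJ)/def2-SVP the calculation gives -8.2 kcal/mol; 0.5 kcal/mol apart, inside the margin.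

How often such an estimate holds was counted on some computed cases of the class; for further cases it may hold less often.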